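`CN(C)C(=O)[C:4]1=[N:7][C@@H:3](C)[CH2:1]1`

Question: across a series of ring openings that differ in the group on C4, how high is the barrier for each member, and which other computed quantities change from member to member beside it?

The one position that varies is C4, and six groups are tried there: dimethylcarbamoyl, trimethylsilyl, bromo, acetyl, pentafluorophenyl and methoxycarbonyl. The dimethylcarbamoyl member can stand for what all six share: `CN(C)C(=O)[C:4]1=[N:7][C@@H:3](C)[CH2:1]1>>CN(C)C(=O)[C:4](=[CH2:1])/[N:7]=[CH:3]/C`. The other five reactants are `C[C@H]1CC([Si](C)(C)C)=N1`, `C[C@@H]1CC(Br)=N1`, `CC(=O)C1=N[C@@H](C)C1`, `C[C@@H]1CC(c2c(F)c(F)c(F)c(F)c2F)=N1` and `COC(=O)C1=N[C@H](C)C1`.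

Each reactant as drawn holds a four-membered ring. Its corners are C1, a methylene carbon; C3, which carries a methyl group; N7; and C4, which carries the varied group. C1 is bonded to both C3 and C4, C4 is joined to N7 by a double bond, and N7 is joined to C3 by a single bond.

The change is the same in every member. One bond breaks, no new connection forms, and three bonds change their order. C1-C3 breaks, and the ring opens to a chain. C1-C4 rises to a double bond, N7-C3 rises to a double bond, and C4-N7 drops to a single bond. Along the chain of each product, C1 is doubly bonded to C4, C4 is singly bonded to N7, N7 is doubly bonded to C3, and C3 keeps its methyl group.

What differs stands directly on a reacting atom. C4 is bonded to C1, one end of the breaking bond, and has no bond to C3, the other end. The link between C4 and the varied group stays in place from ring to chain in all six.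

The atom that joins the group to C4 divides the members into three sets. Carbon stands there in the dimethylcarbamoyl, acetyl, methoxycarbonyl and pentafluorophenyl members, silicon in the trimethylsilyl member, and bromine in the bromo member. Within the carbon set, the dimethylcarbamoyl, acetyl and methoxycarbonyl groups reach C4 through a carbon that also holds a doubly bonded oxygen, and the pentafluorophenyl group reaches it through a ring carbon.

How high is the barrier for each group? For every energy below, the level is ωB97M-V/def2-TZVP//B3LYP-D3(BJ)/def2-SVP in the gas phase and the energies are given in electronic energy, unless something else is named; a barrier is counted from the reactant at its lowest located minimum. Begin with the dimethylcarbamoyl and trimethylsilyl groups: the barrier in electronic energy above the reactant at its lowest located minimum at ωB97M-V/def2-TZVP//B3LYP-D3(BJ)/def2-SVP in the gas phase for the dimethylcarbamoyl member, 34.5 kcal/mol, and that for the trimethylsilyl member, 34.2 kcal/mol, are about the same. Setting the bromo group beside the acetyl group, the barrier in electronic energy above the reactant at its lowest located minimum at ωB97M-V/def2-TZVP//B3LYP-D3(BJ)/def2-SVP in the gas phase for the bromo member, 35.6 kcal/mol, is higher than that for the acetyl member, 33.9 kcal/mol. The remaining pair is the pentafluorophenyl and methoxycarbonyl groups: the barrier in electronic energy above the reactant at its lowest located minimum at ωB97M-V/def2-TZVP//B3LYP-D3(BJ)/def2-SVP in the gas phase for the methoxycarbonyl member, 33.6 kcal/mol, is lower than that for the pentafluorophenyl member, 35.0 kcal/mol. The calculation finds a range of 2.0 kcal/mol between the lowest and the highest value of the barrier in electronic energy above the reactant at its lowest located minimum at ωB97M-V/def2-TZVP//B3LYP-D3(BJ)/def2-SVP in the gas phase in the series.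

The next quantity is the reaction energy. How much energy separates the open chain from the ring in each case? Opening the ring to `C=C(/N=C/C)C(=O)N(C)C` comes with a reaction energy of -2.2 kcal/mol in electronic energy between the separate, relaxed molecules of the two sides at ωB97M-V/def2-TZVP//B3LYP-D3(BJ)/def2-SVP in the gas phase for the dimethylcarbamoyl member. The silicon-bearing chain `C=C(/N=C/C)[Si](C)(C)C` stands at a reaction energy of -5.8 kcal/mol in electronic energy between the separate, relaxed molecules of the two sides at ωB97M-V/def2-TZVP//B3LYP-D3(BJ)/def2-SVP in the gas phase for the trimethylsilyl member. For the chain `C=C(Br)/N=C/C`, the calculation arrives at a reaction energy of -3.1 kcal/mol in electronic energy between the separate, relaxed molecules of the two sides at ωB97M-V/def2-TZVP//B3LYP-D3(BJ)/def2-SVP in the gas phase for the bromo member. Then comes `C=C(/N=C/C)C(C)=O`, with a reaction energy of -3.8 kcal/mol in electronic energy between the separate, relaxed molecules of the two sides at ωB97M-V/def2-TZVP//B3LYP-D3(BJ)/def2-SVP in the gas phase for the acetyl member. The product `C=C(/N=C/C)c1c(F)c(F)c(F)c(F)c1F` carries a reaction energy of -2.2 kcal/mol in electronic energy between the separate, relaxed molecules of the two sides at ωB97M-V/def2-TZVP//B3LYP-D3(BJ)/def2-SVP in the gas phase for the pentafluorophenyl member. Formation of `C=C(/N=C/C)C(=O)OC` has a reaction energy of -4.9 kcal/mol in electronic energy between the separate, relaxed molecules of the two sides at ωB97M-V/def2-TZVP//B3LYP-D3(BJ)/def2-SVP in the gas phase for the methoxycarbonyl member.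

The remaining questions concern the transition state itself, and they need one convention: charges are IAO charges and bond orders are Wiberg bond orders in the IAO basis, at B3LYP-D3(BJ)/def2-SVP. How far has the ring opened at that point? In the calculation, the transition state is central in all six members.

The distance across the breaking bond is the next quantity to read for each group. What separates the two carbons that were bonded in the ring? The optimised structures show C1-C3 measuring 2.11 Å at the transition state of the dimethylcarbamoyl member, C1-C3 measuring 2.09 Å at the transition state of the trimethylsilyl member and C1-C3 measuring 2.14 Å at the transition state of the bromo member. The other three saddle points have C1-C3 measuring 2.11 Å at the transition state of the acetyl member, C1-C3 measuring 2.11 Å at the transition state of the pentafluorophenyl member and C1-C3 measuring 2.10 Å at the transition state of the methoxycarbonyl member.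

Charge is the last quantity, taken at one end of the breaking bond and then at the other. What does the methylene carbon carry, now that it is parting from its ring neighbour and remains attached to the carbon with the varied group? Computed values are C1 with a charge of -0.32 e at the transition state of the dimethylcarbamoyl member, C1 with a charge of -0.35 e at the transition state of the trimethylsilyl member and C1 with a charge of -0.36 e at the transition state of the bromo member. The remaining groups give C1 with a charge of -0.33 e at the transition state of the acetyl member, C1 with a charge of -0.35 e at the transition state of the pentafluorophenyl member and C1 with a charge of -0.33 e at the transition state of the methoxycarbonyl member.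

What of the carbon with the methyl group, the end that has no bond to the varied position? Here the calculation has C3 with a charge of 0.06 e at the transition state of the dimethylcarbamoyl member, C3 with a charge of 0.05 e at the transition state of the trimethylsilyl member and C3 with a charge of 0.08 e at the transition state of the bromo member. The remaining groups complete the set with C3 with a charge of 0.06 e at the transition state of the acetyl member, C3 with a charge of 0.07 e at the transition state of the pentafluorophenyl member and C3 with a charge of 0.06 e at the transition state of the methoxycarbonyl member.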